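Picture what the forecaster had on the desk. It had the two drawn structures, the list of bonds that change, and the name of the method. It had no energy, no length and no bond order from any calculation. You are in the same position for the next minute, so look at the drawing with me.

The reactant is `C=[C:3]=[N:5]/[C:1](O)=[CH:2]\C` and the product is `C=[C:3]1[N:5]=[C:1](O)[CH:2]1C`. Which atoms matter? Four of them, in a row: C2, C1, N5 and C3. C2 carries a methyl group, C1 carries the hydroxyl group, and C3 is the middle carbon of the cumulated unit. C2-C3 forms, and so a ring of four atoms closes. C1-C2 drops to a single bond. C1-N5 rises to a double bond. N5-C3 drops to a single bond. The methylene end on C3 stays outside the ring.

How did the reasoning go from there? The forecaster reasoned that closing a ring this small should be costly. It reasoned that the twisting needed to bring the two ends near each other would disturb a conjugated system. On the other side, the forecaster thought that the hydroxyl group would push electron density toward C2. It thought that C3 would take up that density readily, and that this should keep the barrier under that of a plain hydrocarbon closure. The forecaster assumed that the step would cost energy overall. It concluded that the transition state should therefore look like the product, and that the new bond should be close to made there.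

Now for what the calculation gives, geometry before energy. At the saddle point you find C2-C3 measuring 2.14 Å at the transition state, against C2-C3 measuring 1.54 Å at the product end of the path. One convention before any bond order: the bond orders are of Wiberg's kind, in the IAO basis and the charges are IAO charges. How far has the new bond come? The calculation gives C2-C3 with a bond order of 0.45 at the transition state, and C2-C3 has covered 43% of the way to its product bond order. The other ring bonds appear as C1-C2 with a bond order of 1.31, C1-N5 with a bond order of 1.31 and N5-C3 with a bond order of 1.49. On the course of the changes, along the path the bonds change in one stage.

Next the energies, and a second convention: unless something else is named, an energy here is an electronic energy at B3LYP-D3(BJ)/def2-SVP in the gas phase, and a barrier is counted from the minimum at the reactant end of the path. The calculation gives a barrier of 35.5 kcal/mol in electronic energy above the minimum at the reactant end of the path at B3LYP-D3(BJ)/def2-SVP in the gas phase. For the whole step it gives a reaction energy of -5.9 kcal/mol in electronic energy between the minima at the two ends of the path at B3LYP-D3(BJ)/def2-SVP in the gas phase. So the forecaster's guess that the step would cost energy overall does not hold at this level.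

Take the guesses one at a time. On the length of the new bond: the blind forecast of 2.15 Å for C2-C3 at the transition state came out 0.01 Å too long, which counts as a hit. On the place of the saddle point along the path: the blind forecast that the transition state would be late does not hold: the transition state is central. On the height of the climb: the blind forecast of 33.0 kcal/mol for the barrier in electronic energy above the minimum at the reactant end of the path at B3LYP-D3(BJ)/def2-SVP in the gas phase came out 2.5 kcal/mol too low.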